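I look at the structures before anything else: `COC(=O)[c:3]1c(=O)o[cH:1][cH:9][cH:7]1.C[C:2]([N+](=O)[O-])=[CH2:8]>>COC(=O)[C@@:3]12C(=O)O[C@@H:1]([CH:9]=[CH:7]1)[CH2:8][C@@:2]2(C)[N+](=O)[O-]`. The forecaster thought the ring would supply four carbons, from C3 round to C1. The alkene would supply the other two, C2 and C8.

As drawn, from left to right, this step is a Diels-Alder reaction of a 2-pyrone with an alkene.

Partner A is `COC(=O)[c:3]1[cH:7][cH:9][cH:1]oc1=O`, which bears C1, C3, C7 and C9, and partner B is `[CH2:8]=[C:2](C)[N+](=O)[O-]`, which bears C2 and C8.

I read the drawing now. The ring has six atoms. C3 carries the ester group. C1 is bonded to the ring oxygen. C7 and C9 lie between C3 and C1. C2 carries the methyl group and the nitro group, and C8 is the methylene end. Two bonds must form: C3-C2 and C1-C8. In the product C7-C9 is the double bond. C3-C7 and C9-C1 are single there, and C2-C8 drops to a single bond.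

Now the forecaster's chain of thought, link by link. The forecaster reasoned that both partners would be electron-poor. It argued that the lactone carbonyl and the ester group would drain the ring, and that the nitro group would drain the alkene. The forecaster mistook C1 for the most nucleophilic end of the ring because of the oxygen beside it, though that oxygen donates towards the far end, C3, and C1 is the electrophilic end. It expected C8 to be the carbon that a donor would attack. C1-C8 should then be the shorter of the two bonds at the transition state. C3-C2 should stay much longer because both of its carbons would become quaternary. In the forecaster's picture, the electronic drive at that end should also be weaker.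

The barrier came next in that reasoning. The forecaster expected the free-energy barrier to climb because both partners would be electron-poor and the C3-C2 end would be heavily substituted. It reasoned that two molecules joining would also lose translational and rotational freedom, which would add to the barrier. The forecaster judged from the average of the two bonds that the transition state would be central.

I leave the forecast here and open the calculation. I commit to an order: orbitals, energies, lengths, bond orders.

For partner A, the calculation places the HOMO of partner A at -6.9 eV at B3LYP-D3(BJ)/def2-SVP and the LUMO of partner A at -2.5 eV at B3LYP-D3(BJ)/def2-SVP. Partner B has the HOMO of partner B at -8.1 eV at B3LYP-D3(BJ)/def2-SVP and the LUMO of partner B at -2.5 eV at B3LYP-D3(BJ)/def2-SVP. I compare the two crossings: the gap from the HOMO of partner B to the LUMO of partner A at B3LYP-D3(BJ)/def2-SVP, 5.6 eV, is larger than the gap from the HOMO of partner A to the LUMO of partner B at B3LYP-D3(BJ)/def2-SVP, 4.4 eV.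

Energies are next. Energies are given in free energy (harmonic, 1 M) at PBE0-D3(BJ)/def2-TZVP//B3LYP-D3(BJ)/def2-SVP in the gas phase, unless something else is named, and a barrier is counted from the separated molecules.

What does it cost to bend the partners into shape? Partner A needs 20.9 kcal/mol of electronic energy to distort partner A into its transition-state shape at B3LYP-D3(BJ)/def2-SVP in the gas phase. Partner B needs 13.4 kcal/mol of electronic energy to distort partner B into its transition-state shape at B3LYP-D3(BJ)/def2-SVP in the gas phase. Against these costs stands an electronic interaction energy of -25.1 kcal/mol between the two distorted partners at the transition state at B3LYP-D3(BJ)/def2-SVP in the gas phase.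

Now the height of the pass. The computed climb starts with a barrier in electronic energy above the separated molecules at B3LYP-D3(BJ)/def2-SVP in the gas phase that comes to 9.3 kcal/mol. My answer for the free energy is a barrier in free energy (harmonic, 1 M) above the separated molecules at PBE0-D3(BJ)/def2-TZVP//B3LYP-D3(BJ)/def2-SVP in the gas phase that comes to 26.8 kcal/mol. The blind forecast of 36.0 kcal/mol for the barrier in free energy (harmonic, 1 M) above the separated molecules at PBE0-D3(BJ)/def2-TZVP//B3LYP-D3(BJ)/def2-SVP in the gas phase came out 9.2 kcal/mol too high.

I move to the saddle point itself. The optimised structure has a single imaginary frequency of 522i cm-1. I take the crowded end of the drawing's new bonds, and the calculation has C3-C2 at 2.59 Å at the transition state. The forecast of 2.75 Å for C3-C2 came out 0.16 Å too long.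

I turn to the other new bond, with C1-C8 at 1.94 Å. On this distance, the forecast of 2.05 Å for C1-C8 came out 0.11 Å too long, which counts as a hit. For scale, the finished bonds have C3-C2 at 1.58 Å at the product end of the path and C1-C8 at 1.53 Å.

How far have the bonds come? The bond orders are of Wiberg's kind, in the IAO basis and the charges are IAO charges, at B3LYP-D3(BJ)/def2-SVP. The forming bonds have a C3-C2 bond order of 0.21 at the transition state and a C1-C8 bond order of 0.52. In the ring the calculation has a C7-C9 bond order of 1.48, a C3-C7 bond order of 1.37 and a C9-C1 bond order of 1.27. The alkene link has a C2-C8 bond order of 1.37. C3-C2 has covered 22% of the way to its product bond order. C1-C8 has covered 52% of the way to its product bond order. On average the two forming bonds stand at 37% of their change in bond order.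

The blind forecast that the transition state would be central does not hold: the saddle point is early.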